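`CS(=O)(=O)[C:3]([CH:4]=[CH2:8])=[CH2:2].O=C1OC[CH:1]=[CH:7]1`

Let us start with the ring of atoms in which the bonds change, and walk round it on the board: C1, C7, C2, C3, C4, C8, and back to C1. At the saddle point these reacting atoms form a ring of six, and the approach is endo. Four of them come from the diene `CS(=O)(=O)[C:3]([CH:4]=[CH2:8])=[CH2:2]`, which carries a methylsulfonyl group on C3. The other two, C1 and C7, are the ring alkene of the lactone `O=C1OC[CH:1]=[CH:7]1`, where C7 is the carbon next to the carbonyl group.

Now we read the changes off the drawings. C8-C1 forms and C2-C7 forms. C8-C4, C3-C2 and C1-C7 each drop to a single bond. C4-C3 rises to a double bond. What we draw on the right is `CS(=O)(=O)[C:3]1=[CH:4][CH2:8][C@@H:1]2COC(=O)[C@@H:7]2[CH2:2]1`, a new carbocycle sharing the C1-C7 edge with the lactone.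

The saddle point and the minima on both sides are optimised at B3LYP-D3(BJ)/def2-SVP in the gas phase; each further level is a single point on those structures. That leaves us with the questions for today. How high is the barrier at the geometry's own level? What does each of the other levels make of it, and of the reaction energy?

A word on bookkeeping before any energy goes on the board: what follows is electronic energy at B3LYP-D3(BJ)/def2-SVP in the gas phase wherever nothing else is named, with each barrier counted from the separated molecules. For the climb to the saddle point the calculation finds a 9.1 kcal/mol barrier in electronic energy above the separated molecules at B3LYP-D3(BJ)/def2-SVP in the gas phase. Across the whole step it comes with a -47.8 kcal/mol reaction energy in electronic energy between the separate, relaxed molecules of the two sides at B3LYP-D3(BJ)/def2-SVP in the gas phase.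

We keep the same name in front and take the other basis set next. Here we write down an 8.9 kcal/mol barrier in electronic energy above the separated molecules at B3LYP-D3(BJ)/6-31G(d)//B3LYP-D3(BJ)/def2-SVP in the gas phase, beside a -47.1 kcal/mol reaction energy in electronic energy between the separate, relaxed molecules of the two sides at B3LYP-D3(BJ)/6-31G(d)//B3LYP-D3(BJ)/def2-SVP in the gas phase. Against the geometry's own level, going from B3LYP-D3(BJ)/def2-SVP to B3LYP-D3(BJ)/6-31G(d)//B3LYP-D3(BJ)/def2-SVP, in electronic energy in the gas phase, moves the barrier, counted from the separated molecules, by 0.2 kcal/mol, which counts as about the same.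

Then we turn to the remaining level. The single points yield a 16.3 kcal/mol barrier in electronic energy above the separated molecules at M06-2X/def2-TZVP//B3LYP-D3(BJ)/def2-SVP in the gas phase. For the step as a whole they return a -45.5 kcal/mol reaction energy in electronic energy between the separate, relaxed molecules of the two sides at M06-2X/def2-TZVP//B3LYP-D3(BJ)/def2-SVP in the gas phase. As for the shift, going from B3LYP-D3(BJ)/def2-SVP to M06-2X/def2-TZVP//B3LYP-D3(BJ)/def2-SVP, in electronic energy in the gas phase, raises the barrier, counted from the separated molecules, by 7.2 kcal/mol.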